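In `C/[C:7]([CH:4]=[CH2:3])=[CH:6]/[C:2](C)=[C:9]=O>>C[C:7]1=[CH:4][CH2:3][C:9](=O)[C:2](C)=[CH:6]1`, a methyl group sits on C2, directly beside the ketene carbon C9, and a second methyl group sits on C7, which also bears the vinyl group C4-C3. As drawn, from left to right, this step is a six-electron ring closure of a dienylketene to a cyclohexa-2,4-dienone. The two ends of the reactant's six-carbon chain are the methylene carbon C3 and the ketene carbon C9, which bears a doubly bonded oxygen and is doubly bonded to C2. C4 and C6 each bear one hydrogen. C9-C3 forms between the two chain ends. C9-C2 drops to a single bond, C6-C7 drops to a single bond and C4-C3 drops to a single bond; C2-C6 rises to a double bond and C7-C4 rises to a double bond. The product has a six-membered ring, in which C9 is a carbonyl carbon and C3 a ring methylene. The geometries come from B3LYP-D3(BJ)/def2-SVP; the barriers, electronic energies in the gas phase, count from the reactant at its lowest located minimum. This step's barrier reads 10.3 kcal/mol at B3LYP-D3(BJ)/def2-SVP and 11.5 kcal/mol at B3LYP-D3(BJ)/def2-TZVP, a move by +1.2 kcal/mol. In its class, 115 steps computed alike, the same change comes to +1.3 kcal/mol in the median and to between +0.9 kcal/mol and +1.8 kcal/mol in eight of ten: this step lies inside that span. What to allow for on a next step of this class computed alike: 0.5 kcal/mol around the barrier at B3LYP-D3(BJ)/def2-SVP with the class's median added, as in eight of ten or more of these steps. Taken as it is, this step's barrier at B3LYP-D3(BJ)/def2-SVP misses the one at B3LYP-D3(BJ)/def2-TZVP by 1.2 kcal/mol; with the median added the sum reads 11.6 kcal/mol and misses by 0.1 kcal/mol: within the allowance. This step is itself among the 115 steps counted.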